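`N#Cc1cccc([N:6]=[N+:7]=[N-:8])c1.C/[CH:5]=[CH:2]/C=O`

The aryl ring of the azide carries a cyano group meta to N6, and the alkene bears the aldehyde group on C2 and the methyl group on C5: `N#Cc1cccc([N:6]=[N+:7]=[N-:8])c1.C/[CH:5]=[CH:2]/C=O>>C[C@@H:5]1[N:8]=[N:7][N:6](c2cccc(C#N)c2)[C@H:2]1C=O`. Two bonds form, N6-C2 and N8-C5, and a ring of five atoms closes, while C2-C5 and N6-N7 each drop to a single bond. The step drawn here, read from left to right, is a 1,3-dipolar cycloaddition of an azide to an alkene.

The forecaster reasoned that the aldehyde group would lower the unoccupied orbital of the alkene and invite donation from the filled orbital of the azide. The cyano group was thought to weaken this donation slightly and raise the barrier. The methyl group on C5 should add a small cost as well. The forecaster judged the s-trans arrangement of the aldehyde group to be the more relaxed one. It expected a barrier near the middle of the range for azide additions to activated alkenes. The forecaster expected a moderately negative reaction energy, since the new ring should offset the conjugation lost by the alkene and aldehyde.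

For the numbers that follow, unless something else is named, barriers are counted from the separated molecules and given in electronic energy, in the gas phase, at ωB97M-V/def2-TZVP//B3LYP-D3(BJ)/def2-SVP. The transition state, with the aldehyde group s-trans to the reacting C2-C5 double bond, carries a barrier of 19.4 kcal/mol above the separated molecules, in electronic energy at ωB97M-V/def2-TZVP//B3LYP-D3(BJ)/def2-SVP in the gas phase. On the height of this saddle point, the blind forecast of 19.5 kcal/mol for the barrier in electronic energy above the separated molecules at ωB97M-V/def2-TZVP//B3LYP-D3(BJ)/def2-SVP in the gas phase was 0.1 kcal/mol too high, which counts as a hit. Next on the ladder of energies comes a barrier of 20.5 kcal/mol above the separated molecules, in electronic energy with zero-point energy at ωB97M-V/def2-TZVP//B3LYP-D3(BJ)/def2-SVP in the gas phase. Then comes a barrier of 20.0 kcal/mol above the separated molecules, in enthalpy at ωB97M-V/def2-TZVP//B3LYP-D3(BJ)/def2-SVP in the gas phase.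

The free energy of activation is the free-energy difference between the saddle point and the starting species, the quantity that enters the rate constant of transition state theory. The calculation gives a barrier of 33.3 kcal/mol above the separated molecules, in free energy (harmonic, 1 atm) at ωB97M-V/def2-TZVP//B3LYP-D3(BJ)/def2-SVP in the gas phase. The treatment of the low modes leads to a barrier of 34.2 kcal/mol above the separated molecules, in free energy (low modes after Grimme, 1 atm) at ωB97M-V/def2-TZVP//B3LYP-D3(BJ)/def2-SVP in the gas phase. A change of standard state leads to a barrier of 31.5 kcal/mol above the separated molecules, in free energy (harmonic, 1 M) at ωB97M-V/def2-TZVP//B3LYP-D3(BJ)/def2-SVP in the gas phase. The same change with the low modes treated after Grimme brings a barrier of 32.3 kcal/mol above the separated molecules, in free energy (low modes after Grimme, 1 M) at ωB97M-V/def2-TZVP//B3LYP-D3(BJ)/def2-SVP in the gas phase.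

The count can also begin at the complex of the two partners. From that zero the saddle point stands at a barrier of 25.3 kcal/mol above the complex of the two partners, in electronic energy at ωB97M-V/def2-TZVP//B3LYP-D3(BJ)/def2-SVP in the gas phase. The same zero yields a barrier of 28.6 kcal/mol above the complex of the two partners, in free energy (harmonic, 1 atm) at ωB97M-V/def2-TZVP//B3LYP-D3(BJ)/def2-SVP in the gas phase.

Where does the step lead? The path shows a -21.1 kcal/mol reaction energy between the minima at the two ends of the path, in electronic energy at ωB97M-V/def2-TZVP//B3LYP-D3(BJ)/def2-SVP in the gas phase. The same path shows a -15.6 kcal/mol reaction energy between the minima at the two ends of the path, in electronic energy at B3LYP-D3(BJ)/def2-SVP in the gas phase. The two sides show a -27.0 kcal/mol reaction energy between the separate, relaxed molecules of the two sides, in electronic energy at ωB97M-V/def2-TZVP//B3LYP-D3(BJ)/def2-SVP in the gas phase. The blind forecast of -21.0 kcal/mol for the reaction energy in electronic energy between the separate, relaxed molecules of the two sides at ωB97M-V/def2-TZVP//B3LYP-D3(BJ)/def2-SVP in the gas phase was 6.0 kcal/mol too high.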